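Two bonds change in the step `Fc1cc2c([nH]c(N([C@H]3C[C@H]4C[C@@]4(c4cc(ccc4)C#N)CC3)C[N:7]3CCN(CC3)S(=O)(C)=O)n2)cc1F.[Br:2][CH2:8]C=C>>[C@]12(c3cccc(c3)C#N)CC[C@H](C[C@H]1C2)N(c1[nH]c2c(cc(c(F)c2)F)n1)C[N+:7]1([CH2:8]C=C)CCN(S(C)(=O)=O)CC1.[Br-:2]`: N7-C8 forms and C8-Br2 breaks. The drawing shows an SN2 attack on an alkyl halide by a tertiary amine. N7 is one of the two nitrogens of a six-membered ring. The other ring nitrogen carries the methanesulfonyl group, and N7 carries a methylene link to a further amine nitrogen, which bears a difluorobenzimidazole and a fused bicyclic carbon frame with a cyanophenyl group. In the allyl bromide, C8 is the methylene carbon that holds Br2 and the vinyl group. In the product N7 has four carbon substituents and a formal positive charge, and Br2 stands apart as bromide.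

How high is the barrier of this step? Does that height stay the same when the kind of energy changes? And does it stay the same when the count begins at the two partners in contact instead of at the two partners apart?

The answers need a frame: barriers start from the separate molecules, as gas-phase electronic energy, if nothing else is said. Behind the energies and geometries stands OrbMol v2, a neural network potential. The step comes with a barrier that comes to 27.6 kcal/mol above the isolated molecules, in electronic energy. The barrier comes from one starting conformer.

Electronic energy is the bare kind, and the next kind available for this saddle point is free energy. In the treatment of low modes after Grimme, each vibration's entropy lies between that of a harmonic oscillator and that of a free rotor, closer to the rotor the softer the vibration, while zero-point energy and enthalpy stay harmonic. The barrier counted from the separated molecules grows by 15.4 kcal/mol once free energy (1 atm, 298 K, Grimme's treatment of low modes) replaces electronic energy. The saddle point then stands at a barrier that comes to 43.0 kcal/mol above the separated molecules, in free energy.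

The remaining question concerns the zero of the count, since two partners offer two of them: the molecules apart, or the molecules held in contact in one minimum. The electronic barrier is 3.5 kcal/mol higher from the partners' complex than from the isolated molecules. The same saddle point shows a barrier that comes to 31.1 kcal/mol above the complex of the two partners, in electronic energy. Its free-energy counterpart is a barrier that comes to 33.4 kcal/mol above the complex of both partners, in free energy. The potential stands in for ωB97M-V in def2-TZVPD.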